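Look at what sits on and beside the reacting atoms in `c1n(nnc1-c1ccc(cc1)-c1ccc(s1)CO)[C@@H]1C2CC[N:4](CC2)C1.C(=C)[CH2:6][Br:3]>>C=C[CH2:6][N@+:4]12CC[C@H](CC1)[C@@H](n1cc(-c3ccc(-c4ccc(CO)s4)cc3)nn1)C2.[Br-:3]`. N4 is the bridgehead nitrogen of a bicyclic amine. It is bonded to three ring carbons and carries no hydrogen. One of those carbons, a methylene, is joined to the ring carbon that bears the triazole. The triazole carries a benzene ring, then a thiophene ring with a hydroxymethyl group, and those rings keep all their bonds in the drawn product. C6 is a methylene with Br3 on one side and the vinyl group on the other. What has to change? N4-C6 forms and C6-Br3 breaks, and the product side shows a positively charged nitrogen beside a bromide ion. What happens here is an SN2 attack on an alkyl halide by a tertiary amine.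

So you have two questions. How long are those two bonds at the transition state, and what is the barrier? The optimised structures give you two reference lengths: C6-Br3 at 1.96 Å in the path's first minimum and N4-C6 at 1.51 Å at the path's end. The saddle point shows lengths of 1.96 Å for N4-C6 and 2.57 Å for C6-Br3 at the saddle. Before you read anything into that, note that the charges and the Wiberg bond orders were computed with GFN2-xTB. What are the bond orders of the two bonds? You find N4-C6 with a bond order of 0.36 in the transition state and C6-Br3 with a bond order of 0.44. Which partner gives electrons? The substrate has given up charge at the transition state, and the allyl bromide has taken up charge at the transition state.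

Now the energy. Energies and geometries were produced by a neural network potential named OrbMol v2. For the energy here, take the setting: gas-phase free energy (298 K and 1 atm, Grimme's treatment of low modes), with barriers measured from the partners' complex, save where noted. How high is the step, then? It carries a 28.0 kcal/mol barrier. The path started from one starting conformer. The potential aims to copy ωB97M-V with def2-TZVPD.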